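The groups on and next to the reacting atoms stand in the drawing: `C1C[N+:5]([O-:7])=[CH:4]C1.C[C:1](CO)=[CH2:3]>>C[C@:1]1(CO)[O:7][N:5]2CCC[C@@H:4]2[CH2:3]1`. The step drawn here, read from left to right, is a 1,3-dipolar cycloaddition of a nitrone to an alkene.

What sits at the reacting atoms of the nitrone? The nitrone `[O-:7][N+:5]1=[CH:4]CCC1` is a five-membered ring of N5, C4 and three methylene carbons. O7 stands on N5 and bears the negative formal charge, N5 the positive one. C4 is doubly bonded to N5 and carries one hydrogen and a ring methylene.

And at the alkene? The alkene `[CH2:3]=[C:1](C)CO` has a methyl group and a hydroxymethyl group on C1, and C3 is a methylene end with two hydrogens.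

What stands on the right? The product `C[C@@:1]1(CO)[CH2:3][C@H:4]2CCC[N:5]2[O:7]1` is a single uncharged molecule of two five-membered rings that share N5 and C4. One is the nitrone's ring; the other runs through O7, N5, C4, C3 and C1.

Which bonds are new, and which are gone? Two bonds form: C4-C3 forms between the nitrone carbon and the methylene end, and O7-C1 forms between the oxygen and the carbon bearing the methyl and hydroxymethyl groups. No bond breaks. C4-N5 drops to a single bond, and C3-C1 drops to a single bond.

What marks the product's new centres? C1 and C4 are drawn as stereocentres, and C1 bears no hydrogen.

The comparison is of electronic energies in the gas phase; the two levels differ in how the energy is computed, not in the structures: the geometries are those of B3LYP-D3(BJ)/def2-SVP; a reaction energy is the difference between the separate, relaxed molecules of the two sides. At M06-2X/def2-TZVP this step's reaction energy is -36.7 kcal/mol; at ωB97M-V/def2-TZVP it is -39.2 kcal/mol; that is a shift of -2.5 kcal/mol. In this class, with 482 steps counted, shifts run from -2.5 kcal/mol to -0.8 kcal/mol in eight cases of ten, with a median of -1.6 kcal/mol; among those counted, this step lies at the lower end of that span. Given a further step of the class, the reaction energy at ωB97M-V/def2-TZVP is estimated as the one at M06-2X/def2-TZVP less 1.6 kcal/mol, allowing 0.9 kcal/mol, as far as that span reaches from the median; the margin tells how well the one level can stand in for the other in this class, not how accurate either is. This step by the rule: -36.7 kcal/mol less 1.6 kcal/mol comes to -38.3 kcal/mol, against -39.2 kcal/mol at ωB97M-V/def2-TZVP; the difference, 0.9 kcal/mol, is inside the margin.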